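The forecaster's first thought on seeing `CC(C)C[C@@]1(C(N)=O)NC(=O)C[C@]1(C)[OH:5].CN(C)c1cc[n+:6]([C:8](C)=O)cc1.CC(C)C(=O)[O-:4]>>CC(C)C[C@@]1(C(N)=O)NC(=O)C[C@]1(C)[O:5][C:8](C)=O.CC(C)C(=O)[OH:4].CN(C)c1cc[n:6]cc1` was that the change should be a single event with no long-lived tetrahedral intermediate. What happens here is an acyl transfer from an acyl pyridinium ion to an alcohol, with a carboxylate taking the proton. The forecaster had the drawings, the bonds that change, the method and the questions, and no number. In the labels of the drawing, O5 is the hydroxyl oxygen of the substrate; its hydrogen is called H5 here. C8 is the acetyl carbon of the acetyl dimethylaminopyridinium, N6 is the ring nitrogen of the same ion, and O4 is an oxygen of the isobutyrate.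

The forecaster expected the reactants to lie as a tight ion pair in the gas phase. It reasoned that the carboxylate would lie close to the positively charged ring and acetyl group. That electrostatic stabilisation should be partly given up with the neutralising of charge. The forecaster thought that hindrance at the tertiary carbinol would raise the barrier somewhat. It pictured the quaternary ring carbon with its isobutyl and amide groups as the source of that hindrance. The forecaster argued that the acyl pyridinium would be highly electrophilic. It also argued that the isobutyrate would be a very strong base in the gas phase. The forecaster concluded with one figure for the barrier.

For the transition state, the hydroxyl proton should belong largely to the carboxylate. The forecaster reasoned that a bare carboxylate would be a very strong base in the gas phase. It assumed that O5 would need alkoxide-like character for its attack on C8. H5-O4 should therefore be only slightly longer than a normal hydroxyl bond. The forecaster expected C8-N6 to be clearly stretched with C8 pyramidalising and N6 beginning to leave.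

OrbMol v2 (a neural network potential) provided both energies and geometries. The potential was fitted to ωB97M-V with def2-TZVPD. The electronic energies were corrected by a small network taught on like steps at the potential's target DFT level. Barriers count from the path's first minimum, in gas-phase electronic energy; at the start of the path the molecules form one complex.

The computation shows a 21.5 kcal/mol barrier. The blind guess of 14.0 kcal/mol for the barrier proved 7.5 kcal/mol too low. The step as a whole carries an energy of reaction of 1.7 kcal/mol from the first minimum to the last, with the products together as one complex. The barrier starts from one arrangement and conformer of the partners, and a lower one is not ruled out.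

Geometry comes next. The bonds that break measure O5-H5 at 1.00 Å at the start of the path and C8-N6 at 1.45 Å in the path's first minimum. The bonds that form measure O5-C8 at 1.34 Å in the path's last minimum and H5-O4 at 0.99 Å at the product end. Between these two pictures lies the optimised saddle point, which has O5-H5 of length 1.72 Å in the transition structure and O5-C8 at 1.71 Å in the transition structure. Wiberg bond orders come from GFN2-xTB. The same pair of bonds carries an O5-H5 bond order of 0.07 in the transition structure and an O5-C8 bond order of 0.55.

The bond from the hydrogen to the carboxylate oxygen shows an H5-O4 bond order of 0.76 and H5-O4 at 1.00 Å at the saddle. The guess of 1.08 Å for H5-O4 was 0.08 Å too long. On the side of the departing ring nitrogen, the computed structure has a C8-N6 bond order of 0.74 and C8-N6 at 1.57 Å at the saddle point. The forecast of 1.90 Å for C8-N6 proved 0.33 Å too long. The electronic energies contain no zero-point energy, and a hydrogen moves in this step. The drawing leaves out a hydrogen bond from a hydrogen on nitrogen that stays on its atom to an oxygen (two bonds from O4), present at all three points. The drawing leaves out a hydrogen bond from the former H5 to a carbonyl oxygen (one bond from C8), present at the end. The path ends with the pyridine off the carbon, and a shallow adduct in between cannot be ruled out at the reference level.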